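`CCC[N:8]=[C:9]=[N:4]C.[O:2]=[CH:6][OH:5]`

N4-H5 and C9-O2 have to be made and O5-H5 has to be broken in `CCC[N:8]=[C:9]=[N:4]C.[O:2]=[CH:6][OH:5]>>CCC/[N:8]=[C:9](/[NH:4]C)[O:2][CH:6]=[O:5]`. As drawn, from left to right, this step is an addition of a carboxylic acid to a carbodiimide over a ring of six, giving the O-acylisourea. In the carbodiimide `CCC[N:8]=[C:9]=[N:4]C`, C9 is the central carbon, double-bonded to N8, which carries the propyl group, and to N4, which carries the methyl group. In the acid `[O:2]=[CH:6][OH:5]`, C6 holds the carbonyl oxygen O2 and the hydroxyl oxygen O5, and H5 sits on O5. The drawing of `CCC/[N:8]=[C:9](/[NH:4]C)[O:2][CH:6]=[O:5]` gives these atoms new places: the former H5 stands on N4, O2 is joined to C9, and O5 is now the carbonyl oxygen. C6 keeps its hydrogen and stays bound to both oxygens. In the same drawing, C6-O5 rises to a double bond, O2-C6 drops to a single bond, and N4-C9 drops to a single bond. C9 starts with two double bonds and ends with one double bond, to N8, and two single bonds, to N4 and O2. The oxygen that gives up H5 and the oxygen that binds to C9 are different atoms of the acid, and H5 and O2 go to different atoms of the carbodiimide. Bond orders are Wiberg bond orders in the IAO basis. Unless the sentence names something else, read every energy as electronic energy at B3LYP-D3(BJ)/def2-SVP in the gas phase and every barrier as measured from the complex of the two partners. The path runs in one stage.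

Look at H5 and at the gap between C9 and O2: 2% into the stretch of the path in which the bonds change, the electronic energy at B3LYP-D3(BJ)/def2-SVP in the gas phase stands at 4.5 kcal/mol above the complex of the two partners; N4-H5 is 1.61 Å long (bond order 0.19), C9-O2 is 2.54 Å long (0.02), O5-H5 is 1.02 Å long (0.66). Where does the transition state lie? The transition state lies at 39% of the stretch of the path in which the bonds change. How high does it stand? The calculation gives a barrier of 14.7 kcal/mol at B3LYP-D3(BJ)/def2-SVP in the gas phase, in electronic energy, above the complex of the two partners. Beside it stands a barrier of 16.8 kcal/mol at ωB97M-V/def2-TZVP//B3LYP-D3(BJ)/def2-SVP in the gas phase, in electronic energy, above the complex of the two partners. How far have the bond changes come at that saddle point? Judged by how far the bond changes have come at the transition state, 51% on average (under 40% early, over 60% late), the transition state is central; the per cent of the stretch says where it lies on the way, which is another measure. Do the bonds change together or one after the other? Along the path C9-O2 lags behind N4-H5, and along the path C9-O2 lags behind O5-H5. And how do the two bonds to H5 run against each other? Along the path O5-H5 and N4-H5 change together. Where along the stretch does each of the drawn bonds reach the midpoint of its change? N4-H5 has made half of its change by 33% of the stretch of the path in which the bonds change; O5-H5 has made half of its change by 33% of that stretch; C9-O2 has made half of its change by 63% of that stretch.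

C9-O2 is the bond to read next, beside N4-H5 and O5-H5: 50% into the stretch of the path in which the bonds change, the electronic energy at B3LYP-D3(BJ)/def2-SVP in the gas phase stands at 14.0 kcal/mol above the complex of the two partners; N4-H5 is 1.07 Å long (bond order 0.68), C9-O2 is 2.02 Å long (0.31), O5-H5 is 1.52 Å long (0.19). The path goes on beyond the point at 50% of that stretch: the energy there is still 18.8 kcal/mol above the minimum at the product end of the path. Computed for this step is a reaction energy of -4.8 kcal/mol at B3LYP-D3(BJ)/def2-SVP in the gas phase, in electronic energy, between the minima at the two ends of the path.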